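Two bonds have to break in `Cl[C:1]1=[C:2](Oc2ccccc2)[C@@H:4]2CC[C@H:8]1[C:6]2=[O:5]>>[O+:5]#[C-:6].Cl[C:1]1=[CH:8]CC[CH:4]=[C:2]1Oc1ccccc1`, C8-C6 and C4-C6, and no new bond forms. The step drawn here, read from left to right, is a cheletropic loss of carbon monoxide from a cyclic ketone to a diene.

Look at the left-hand structure with me. C6 is the carbonyl carbon: it is bonded to O5, it bridges C4 and C8, and it leaves with O5. C1 carries the chlorine and C2 the phenoxy group, and these two atoms share the double bond of the ring. What becomes of that double bond? Read the right-hand side: C1-C2 drops to a single bond, C8-C1 rises to a double bond, and C2-C4 rises to a double bond, while in the departing carbon monoxide C6-O5 rises to a triple bond.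

So how long do the two breaking bonds get? You begin with C8-C6 measuring 1.55 Å at the reactant end of the path and C4-C6 measuring 1.55 Å. At the saddle point, with a single imaginary frequency of 479i cm-1, the calculation finds 2.08 Å for C8-C6 and 2.12 Å for C4-C6 at the transition state.

How far has each bond come? Charges are IAO charges and bond orders are Wiberg bond orders in the IAO basis, at B3LYP-D3(BJ)/def2-SVP. On that measure, C8-C6 stands at 55% of its change in bond order at the transition state, and C4-C6 stands at 57% of its change in bond order. At the transition state, C4-C6 and C8-C6 are about equally far along.

And the ring, where the double bond has to move? The optimised structure has a C8-C1 bond order of 1.35 at the transition state, a C2-C4 bond order of 1.34 and a C1-C2 bond order of 1.31. The departing unit carries a C6-O5 bond order of 2.23.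

Where does this point lie between reactant and product? This is a central transition state, and the path has a single stage.

Now, how high is the climb? The level is ωB97M-V/def2-TZVP//B3LYP-D3(BJ)/def2-SVP in the gas phase, the energies are given in electronic energy and a barrier is counted from the reactant at its lowest located minimum, unless something else is named. For this step the calculation gives a barrier that comes to 36.9 kcal/mol above the reactant at its lowest located minimum, in electronic energy at ωB97M-V/def2-TZVP//B3LYP-D3(BJ)/def2-SVP in the gas phase.

Where does the step end? You arrive at a reaction energy that comes to 6.5 kcal/mol between the separate, relaxed molecules of the two sides, in electronic energy at ωB97M-V/def2-TZVP//B3LYP-D3(BJ)/def2-SVP in the gas phase.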